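The groups at the reacting atoms stand in the drawing of the step: `CO[C:7](=O)[CH-:3][N+:1](C)(C)[C@H:2](C)[CH:5]=[CH2:4]>>CO[C:7](=O)[C@@H:3]([CH2:4]/[CH:5]=[CH:2]\C)[N:1](C)C`. As drawn, from left to right, this step is a [2,3]-sigmatropic rearrangement of an allylic sulfonium or ammonium ylide. On the left, N1 carries a formal positive charge and bears two methyl groups, C3 and C2. C3 carries a formal negative charge and bears one hydrogen and the methyl ester group, whose carbonyl carbon is C7. The two formal charges cancel, so the molecule is neutral overall. C2 is a stereocentre with one hydrogen, a methyl group and the vinyl carbon C5, and C5 is doubly bonded to the terminal methylene carbon C4. On the right stands an uncharged amino ester. C4-C3 is the new bond, and C2-N1 is lost. C5-C2 rises to a double bond, and C4-C5 drops to a single bond. In the product, C3 is the stereocentre, with one hydrogen, the methyl ester group, the dimethylamino nitrogen N1 and the methylene carbon C4 as its four substituents. The new double bond has C4 on C5 and the methyl group on C2, drawn cis to each other, and C2 bears one hydrogen.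
Each reaction energy is taken between the reactant and the product, each at its lowest located minimum; all energies are electronic energies in the gas phase; one set of geometries, optimised at B3LYP-D3(BJ)/def2-SVP, serves both levels. The reaction energy of this step is -40.3 kcal/mol at B3LYP-D3(BJ)/def2-SVP, -38.8 kcal/mol at B3LYP-D3(BJ)/def2-TZVP, a shift of +1.5 kcal/mol. In this class, with 67 steps counted, the same change of level shifts the reaction energy by +5.5 kcal/mol in the median, by +1.5 kcal/mol to +6.6 kcal/mol in eight of ten; this step is among those counted and lies at the lower end of that span. Given a further step of the class, add 5.5 kcal/mol to the value at B3LYP-D3(BJ)/def2-SVP, and the result estimates that step's reaction energy at B3LYP-D3(BJ)/def2-TZVP, allowing 4.0 kcal/mol (how far that span reaches from its median); the margin tells how well the one level can stand in for the other in this class, not how accurate either is; 4.0 kcal/mol of margin on a median of 5.5 kcal/mol is more than half: what carries to a further step is the direction of the shift more than its size. Worked on this step, -40.3 kcal/mol plus 5.5 kcal/mol makes -34.8 kcal/mol, against -38.8 kcal/mol at B3LYP-D3(BJ)/def2-TZVP, 4.0 kcal/mol away, inside the margin; without the median shift the two values lie 1.5 kcal/mol apart: on this step the rule widens the gap.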